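In `COC(=O)[C:3]#[N+:1][N-:7]C.CN(C)[C:6]#[N:2]>>COC(=O)[c:3]1[n:1][n:7](C)[c:6](N(C)C)[n:2]1`, an ester group sits on C3, and C3 is triply bonded to N1, which carries a formal positive charge. N1 is bonded to N7, which carries a formal negative charge and a methyl group. In the other partner, a dimethylamino group sits on C6, and C6 is triply bonded to N2. The new bonds are C3-N2 and N7-C6, and the product `COC(=O)[c:3]1[n:2][c:6](N(C)C)[n:7](C)[n:1]1` holds a ring of five atoms: C3, N1, N7, C6 and N2.

The step drawn here, read from left to right, is a 1,3-dipolar cycloaddition of a nitrile imine to a cyano group.

How high does the saddle point of this step stand, and in which kind of energy? From where does the count begin? One saddle point can carry several correct barriers, and each has to be read with its own definition.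

Energies are given in electronic energy at ωB97M-V/def2-TZVP//B3LYP-D3(BJ)/def2-SVP in the gas phase and a barrier is counted from the separated molecules, unless something else is named. In these terms, the step has a barrier of 5.5 kcal/mol in electronic energy above the separated molecules at ωB97M-V/def2-TZVP//B3LYP-D3(BJ)/def2-SVP in the gas phase.

Zero-point energy is the vibrational energy that a molecule retains even in its lowest vibrational state. With this term included, the step has a barrier of 6.2 kcal/mol in electronic energy with zero-point energy above the separated molecules at ωB97M-V/def2-TZVP//B3LYP-D3(BJ)/def2-SVP in the gas phase. Enthalpy is the next kind of energy, and here the calculation places a barrier of 5.8 kcal/mol in enthalpy above the separated molecules at ωB97M-V/def2-TZVP//B3LYP-D3(BJ)/def2-SVP in the gas phase. Free energy comes after it, with a barrier of 18.7 kcal/mol in free energy (harmonic, 1 atm) above the separated molecules at ωB97M-V/def2-TZVP//B3LYP-D3(BJ)/def2-SVP in the gas phase. Treating the low modes after Grimme gives a barrier of 19.5 kcal/mol in free energy (low modes after Grimme, 1 atm) above the separated molecules at ωB97M-V/def2-TZVP//B3LYP-D3(BJ)/def2-SVP in the gas phase. The standard state is the remaining variable here. The harmonic treatment then yields a barrier of 16.8 kcal/mol in free energy (harmonic, 1 M) above the separated molecules at ωB97M-V/def2-TZVP//B3LYP-D3(BJ)/def2-SVP in the gas phase. The low modes after Grimme, in the same standard state, yield a barrier of 17.6 kcal/mol in free energy (low modes after Grimme, 1 M) above the separated molecules at ωB97M-V/def2-TZVP//B3LYP-D3(BJ)/def2-SVP in the gas phase.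

What happens when the zero itself is moved? The two partners also form a complex, and this minimum at the reactant end of the path is a starting point of its own. Counted from there, the step has a barrier of 14.2 kcal/mol in electronic energy above the complex of the two partners at ωB97M-V/def2-TZVP//B3LYP-D3(BJ)/def2-SVP in the gas phase. From the same minimum, the free energy gives a barrier of 14.5 kcal/mol in free energy (harmonic, 1 M) above the complex of the two partners at ωB97M-V/def2-TZVP//B3LYP-D3(BJ)/def2-SVP in the gas phase. Counted from the complex of the two partners the barrier in electronic energy at B3LYP-D3(BJ)/def2-SVP in the gas phase is 11.2 kcal/mol higher than counted from the separated molecules. Keep basis-set superposition in mind: with a double-zeta basis, partners that sit close use each other's basis functions, so the complex and the saddle point both come out a few kcal/mol too low relative to the separated molecules.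

The path ends in the ring. The step has a reaction energy of -73.5 kcal/mol in electronic energy between the minima at the two ends of the path at B3LYP-D3(BJ)/def2-SVP in the gas phase. The path closes with a reaction energy of -80.2 kcal/mol in electronic energy between the minima at the two ends of the path at ωB97M-V/def2-TZVP//B3LYP-D3(BJ)/def2-SVP in the gas phase.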